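`CC(=O)[CH:4]=[N+:1]=[N-:2].COC(OC)[C:6]#[C:3]C`

This case joins a diazo compound and an alkyne whose two ends carry different groups. On the diazo side, C4 bears one hydrogen and an acetyl group and is bonded to N1, the central nitrogen, which carries the formal positive charge; the terminal N2 carries the formal negative charge. On the alkyne side, C6 bears a dimethoxymethyl group and C3 bears a methyl group, and the two are joined by the triple bond C6-C3. The step is drawn as `CC(=O)[CH:4]=[N+:1]=[N-:2].COC(OC)[C:6]#[C:3]C>>COC(OC)[C:6]1=[C:3](C)[N:2]=[N:1][C@H:4]1C(C)=O`.

The step drawn here, read from left to right, is a 1,3-dipolar cycloaddition of a diazo compound to an alkyne.

Reading the two sides against each other, two bonds form: C4-C6 and N2-C3. The product holds a five-membered ring with no formal charges left. Around that ring the atoms run C4, N1, N2, C3, C6 and back to C4. The acetyl group on C4 thus stands next to the dimethoxymethyl group on C6, while the methyl group on C3 stands next to N2. C4-N1 drops to a single bond. C6-C3 is drawn as a double bond in the product, and N1-N2 is drawn as a double bond on both sides of the arrow. C4 keeps its hydrogen.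

The drawing leaves open how high the path climbs and where along it the highest point lies. Unless the sentence names something else, read every energy as electronic energy at B3LYP-D3(BJ)/def2-SVP in the gas phase and every barrier as measured from the complex of the two partners. Throughout, the bond orders are of Wiberg's kind, in the IAO basis.

The pairs to watch on the path are C4 with C6 and N2 with C3, each given by its distance and its bond order. At 23% of the stretch of the path in which the bonds change, the electronic energy at B3LYP-D3(BJ)/def2-SVP in the gas phase is 20.6 kcal/mol above the complex of the two partners, with C4-C6 at 2.33 Å (bond order 0.19), N2-C3 at 2.36 Å (0.18).

Where does the transition state lie? The transition state lies at 33% of the stretch of the path in which the bonds change, and judged by how far the bond changes have come at the transition state, 28% on average (under 40% early, over 60% late), the transition state is early; the per cent of the stretch says where it lies on the way, which is another measure.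

How high is that saddle point? The climb comes out as a barrier of 21.8 kcal/mol above the complex of the two partners, in electronic energy at B3LYP-D3(BJ)/def2-SVP in the gas phase. Beside it stands a barrier of 23.0 kcal/mol above the complex of the two partners, in electronic energy at ωB97M-V/def2-TZVP//B3LYP-D3(BJ)/def2-SVP in the gas phase. The path runs in one stage.

What do C4-C6 and N2-C3 look like beyond the saddle point? At 74% of the stretch of the path in which the bonds change, the electronic energy at B3LYP-D3(BJ)/def2-SVP in the gas phase is 4.9 kcal/mol below the complex of the two partners, with C4-C6 at 1.72 Å (bond order 0.85), N2-C3 at 1.84 Å (0.78). The point at 74% of that stretch is not the path's end: its energy stands 35.9 kcal/mol above the minimum at the product end of the path. The calculation gives a reaction energy of -40.8 kcal/mol between the minima at the two ends of the path, in electronic energy at B3LYP-D3(BJ)/def2-SVP in the gas phase.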